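The bonds to be made in `O=C(O[C@H]1CC[C@@H](O)[C@H]1O)/[CH:6]=[CH:2]/c1ccc(O)c(O)c1.C1[CH:3]=[CH:9][CH:7]=[CH:8]1.FC(F)(F)c1cc(NC(=S)Nc2cc(C(F)(F)F)cc(C(F)(F)F)c2)cc(C(F)(F)F)c1>>O=C(O[C@H]1CC[C@@H](O)[C@H]1O)[C@@H:6]1[C@@H:2](c2ccc(O)c(O)c2)[C@H:3]2C[C@@H:8]1[CH:7]=[CH:9]2.FC(F)(F)c1cc(NC(=S)Nc2cc(C(F)(F)F)cc(C(F)(F)F)c2)cc(C(F)(F)F)c1` are C2-C3 and C6-C8, new carbon-carbon bonds between the alkene of the substrate and the ends of the cyclopentadiene. The drawing severs nothing outright: C6-C2 becomes a single bond, C3-C9 drops to a single bond, C7-C8 drops to a single bond, and C9-C7 rises to a double bond. C6 carries the ester carbonyl, whose oxygen links to a cyclopentane ring bearing two hydroxyl groups. C2 carries a benzene ring, also bearing two hydroxyl groups. C3 and C8 are joined through the methylene carbon of the cyclopentadiene, and in the product that carbon bridges them. The diaryl thiourea appears unchanged on both sides, each of its aryl rings bearing two trifluoromethyl groups. In kind, the step is a Diels-Alder reaction of an unsaturated carbonyl compound with a thiourea beside it. A neural network potential named OrbMol v2 supplied both energies and geometries. The potential was built to copy ωB97M-V/def2-TZVPD. A small network taught on like steps at the potential's target DFT level corrected geometries and energies alike.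

How far apart do C2 and C3 stand at the saddle point, and how far C6 and C8? Which of these distances is the longer? C6-C8 in the transition structure, 2.33 Å, is longer than C2-C3, 2.11 Å. For comparison, the calculation returns C2-C3 at 1.57 Å at the path's product end and C6-C8 at 1.57 Å at the product end.

What do the bond orders add to these distances? GFN2-xTB gave the bond orders, of Wiberg's kind. The optimised structure has a bond order of 0.36 for C2-C3 at the transition state and a bond order of 0.25 for C6-C8. In the alkene of the substrate, the computed structure has a bond order of 1.39 for C6-C2. Within the cyclopentadiene unit, the same structure carries a bond order of 1.44 for C3-C9, a bond order of 1.39 for C9-C7 and a bond order of 1.50 for C7-C8.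

How high is the barrier to this step, and where does the step end? Gas-phase electronic energy is meant, counted from the minimum at the start of the path; at the reactant end the molecules form a single complex. For this step the computation gives a barrier of 20.1 kcal/mol. The step closes with a reaction energy of -20.3 kcal/mol from one end of the path to the other, the products lying together as one complex. The barrier counts from a single conformer and arrangement of the partners, and a lower one may exist. The drawing leaves out a hydrogen bond from a hydrogen on nitrogen of the diaryl thiourea to a carbonyl oxygen, present at all three points. A hydrogen bond that is not drawn joins another hydrogen on nitrogen of the diaryl thiourea to a carbonyl oxygen at the transition state and at the end. The carbonyl group on the alkene lies under the diene (endo), and the other approach is not told here.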